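`CN(C)C(=O)C[CH2:9][C:1](=O)[CH:3]=[N+:5]=[N-:8]`

One bond has to be made here, C9-C3, and two have to be broken, C9-C1 and C3-N5, in this reaction: `CN(C)C(=O)C[CH2:9][C:1](=O)[CH:3]=[N+:5]=[N-:8]>>CN(C)C(=O)C[CH2:9][CH:3]=[C:1]=O.[N:5]#[N:8]`. As drawn, from left to right, this step is a Wolff rearrangement.

The reactant, `CN(C)C(=O)C[CH2:9][C:1](=O)[CH:3]=[N+:5]=[N-:8]`, is an open chain. At one end stands the dimethylamide group, and its carbonyl carbon carries two methylene groups in a row. The second of these is C9, which is joined to the ketone carbon C1. Besides C9, C1 bears the ketone oxygen and C3. C3 is the diazo carbon: it carries one hydrogen and is bonded to N5, and N8 sits at the end of the chain. As drawn, N5 bears a formal plus charge and N8 a formal minus charge, and the molecule as a whole is neutral. C1-C3 is drawn as a single bond and N5-N8 as a double bond. The dimethylamide group and the methylene group next to it keep all their bonds as drawn, and they travel with C9 as a passenger chain.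

On the right side, C9 is bonded to C3 and has parted from C1. In the ketene `CN(C)C(=O)C[CH2:9][CH:3]=[C:1]=O`, C1-C3 rises to a double bond, so that C1 now bears two double bonds, one to C3 and one to the oxygen, and C3 bears C9 and its hydrogen. N5 and N8 have left as dinitrogen, `N#N`, drawn with a triple bond between them and with both formal charges gone.

Electronic energies in the gas phase, barriers from the reactant at its lowest located minimum; both levels on geometries from B3LYP-D3(BJ)/def2-SVP. At B3LYP-D3(BJ)/def2-SVP this step's barrier is 43.0 kcal/mol, at B3LYP-D3(BJ)/def2-TZVP 37.7 kcal/mol: a move by -5.3 kcal/mol. In its class, 101 steps computed alike, the same change comes to -5.7 kcal/mol in the median and to between -6.2 kcal/mol and -4.9 kcal/mol in eight of ten: this step lies inside that span. For a next step of this class computed alike: add the class's median to the barrier at B3LYP-D3(BJ)/def2-SVP and allow for 0.8 kcal/mol: in eight of ten or more of these steps the sum lay that near the barrier at B3LYP-D3(BJ)/def2-TZVP. For this step the sum is 37.3 kcal/mol and the barrier at B3LYP-D3(BJ)/def2-TZVP 37.7 kcal/mol: 0.4 kcal/mol apart, within the allowance; taken as it is, the barrier at B3LYP-D3(BJ)/def2-SVP misses that at B3LYP-D3(BJ)/def2-TZVP by 5.3 kcal/mol; this step is itself among the 101 steps counted.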